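The groups that sit on and next to the reacting atoms can be read from the step as drawn: `O=[S:5]1(=O)[CH2:3][CH:4]=[CH:1][C@H:9]1OC(F)(F)F>>O=[S:5]=O.FC(F)(F)O/[CH:9]=[CH:1]/[CH:4]=[CH2:3]`. The reactant `O=[S:5]1(=O)[CH2:3][CH:4]=[CH:1][C@H:9]1OC(F)(F)F` is a five-membered ring of one sulfur and four carbons, and the sulfur, S5, also bears two oxygens outside the ring, each doubly bonded to it. The two carbons joined to S5 are differently substituted. C3 is a methylene group with two hydrogens, while C9 carries one hydrogen and a trifluoromethoxy group, attached through its oxygen. C9 is also the one stereocentre of the reactant, drawn with a defined configuration. The two remaining ring carbons, C4 and C1, each carry one hydrogen and are joined by the ring's double bond; C4 stands next to the methylene carbon C3, and C1 stands next to the substituted carbon C9. The products are sulfur dioxide, `O=S=O`, and the diene `C=C/C=C/OC(F)(F)F`. The step drawn here, read from left to right, is a cheletropic loss of sulfur dioxide from a 3-sulfolene to a diene.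

Taking the atoms in turn, two bonds break, C3-S5 and C9-S5, and these are the two bonds that hold the sulfur in the ring. The sulfur departs with both of its oxygens. Between the atoms of the drawn structures, no new bond forms. The four carbons remain a chain in the order C3, C4, C1, C9, linked by the same three carbon-carbon bonds, and what alters is the order of those links. C3-C4 rises to a double bond, C1-C9 rises to a double bond, and C4-C1 drops to a single bond. The one double bond of the ring thus gives way to two double bonds at the ends of the chain. Every carbon keeps its hydrogens, and the trifluoromethoxy group stays on C9. One terminus of the diene is therefore the methylene end from C3, and the other is C9 with its trifluoromethoxy group. C9 is a stereocentre no longer: in the product it is a doubly bonded carbon, and the diene is drawn with the trifluoromethoxy group and C4 trans across C1-C9. How far have the two breaking bonds come at the saddle point, and where does that place this step among its like?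

A bond's progress is the share made of its change in Wiberg bond order from end to end of the path; the energies, electronic, in the gas phase, at B3LYP-D3(BJ)/def2-SVP, count from the minimum at the reactant end of the path. The step has a barrier of 15.9 kcal/mol and a reaction energy of -1.6 kcal/mol. The saddle point has C3-S5 at 2.15 Å (bond order 0.44) and C9-S5 at 2.44 Å (bond order 0.28). There the two breaking bonds have come 50% of their way on the mean; in its class, 408 steps computed alike, the median is 54% and eight of ten lie between 50% and 58%: this step lies at the lower edge of that span, within a point of its end. Cut in two at their median reaction energy, +1.1 kcal/mol, these steps stand so: the half with the lower reaction energies has its saddle points at a median of 54%, the other half at 55%: within a point of each other: in this class the two halves do not part; this step is of the half with the lower reaction energies. Three classes computed alike, in the order of their median reaction energies, each with that median and with the median of how far the bonds have come at its saddle points: 120 steps of the kind a 1,3-dipolar cycloaddition of an azomethine imine to an alkene: -37.5 kcal/mol, 31%; 251 steps of the kind a [2+2] cycloaddition of two ketenes to a 4-alkylidene beta-lactone (the diketene type): -30.8 kcal/mol, 33%; this step's own class, 408 steps: +1.1 kcal/mol, 54%. A next step of this step's class has 4 points to allow for around the class's median: eight of ten or more of its steps keep within that. B3LYP-D3(BJ)/def2-SVP puts this step's barrier too low: on the same geometries ωB97M-V/def2-TZVP gives 29.3 kcal/mol. For steps of this kind ωB97M-V/def2-TZVP puts the reaction energy about 13 kcal/mol higher than B3LYP-D3(BJ)/def2-SVP does, which would make it about +11 kcal/mol for this step. In electronic energy the step is therefore uphill, not downhill. At ωB97M-V/def2-TZVP the median reaction energy for this step's class would be about +14 kcal/mol in place of +1.1 kcal/mol.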